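What happens along the path of the reaction `C=[CH:3][C:5](=O)[O:6][CH:4](O)[OH:8]>>O[CH:4]=[O:8].O=[C:5]=[O:6].C=[CH2:3]`, where does its transition state lie, and do the bonds change together or one after the other?

The answer starts at the reactant end of the path, with the single molecule `C=[CH:3][C:5](=O)[O:6][CH:4](O)[OH:8]`. Read it from the vinyl end. A methylene end is double-bonded to C3, and C3 is bonded to the carbonyl carbon C5. C5 carries its carbonyl oxygen and is bonded to O6, which makes up the link of the ester group. O6 is bonded to C4. C4 carries one hydrogen and two hydroxyl groups; the oxygen of one of these groups is O8, and its hydrogen is H8.

Three molecules stand at the product end. The labels place C4 and O8 in `[O:8]=[CH:4]O`, C5 and O6 in `O=[C:5]=[O:6]`, and C3, which now carries H8, in `C=[CH2:3]`. Comparing the two sides gives the list of changes. One bond forms, C3-H8. Three bonds break: O8-H8, C4-O6 and C5-C3. Two bonds gain in order as drawn: C4-O8 rises to a double bond, and C5-O6 rises to a double bond. H8 passes from oxygen to carbon, and one molecule becomes three in a single step. The atoms H8, O8, C4, O6, C5 and C3 are the ones involved, and at the transition state the reacting atoms form a ring of six atoms.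

Two questions stay open from the drawing alone. Where along the path does the transition state lie? And do the bonds change together or one after the other? Answering them takes energies and bond orders. What follows is electronic energy at B3LYP-D3(BJ)/def2-SVP in the gas phase wherever nothing else is named, with each barrier counted from the minimum at the reactant end of the path. By bond order is meant the Wiberg bond order in the IAO basis, by charge the IAO charge.

The path is now followed through the stretch in which the bonds change. The four bonds to look at are the new one between C3 and H8 and the three that break. 1% into the stretch of the path in which the bonds change, the electronic energy at B3LYP-D3(BJ)/def2-SVP in the gas phase stands at 7.0 kcal/mol above the minimum at the reactant end of the path; C3-H8 is 2.18 Å long (bond order 0.03), O8-H8 is 0.97 Å long (0.80), C4-O6 is 1.61 Å long (0.73), C5-C3 is 1.49 Å long (0.98).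

The next place to look at is the saddle point of the path. Where does it stand? The transition state lies at 49% of the stretch of the path in which the bonds change, and judged by how far the bond changes have come, the transition state is central. The atom to watch there is H8, with O8 on one side and C3 on the other, and with the two bonds of the heavy atoms beside it. 49% into the stretch of the path in which the bonds change, the electronic energy at B3LYP-D3(BJ)/def2-SVP in the gas phase stands at 41.0 kcal/mol above the minimum at the reactant end of the path; C3-H8 is 1.33 Å long (bond order 0.43), O8-H8 is 1.27 Å long (0.37), C4-O6 is 2.11 Å long (0.23), C5-C3 is 1.67 Å long (0.70). At 49% of that stretch the path is not yet at its end: the energy there lies 58.0 kcal/mol above the minimum at the product end of the path. The step comes to a reaction energy in electronic energy between the minima at the two ends of the path at B3LYP-D3(BJ)/def2-SVP in the gas phase that comes to -17.0 kcal/mol.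

How high is the climb from the reactant end? The calculation puts it at a barrier in electronic energy above the minimum at the reactant end of the path at B3LYP-D3(BJ)/def2-SVP in the gas phase that comes to 41.0 kcal/mol. Beside it stands a barrier in electronic energy above the minimum at the reactant end of the path at ωB97M-V/def2-TZVP//B3LYP-D3(BJ)/def2-SVP in the gas phase that comes to 47.3 kcal/mol.

Now the sequence of the bonds. Take the two bonds between heavy atoms that break, C4-O6 and C5-C3. Along the path C4-O6 changes before C5-C3. In numbers, C4-O6 is half changed at 33% of the stretch of the path in which the bonds change, and C5-C3 is half changed at 59% of that stretch. And the same pair at the saddle point? At the transition state, C4-O6 is further along than C5-C3. The transfer of H8 has its own two bonds: C3-H8 is half changed at 50% of the stretch of the path in which the bonds change, and O8-H8 is half changed at 48% of that stretch. What of the new bond at the saddle point? There, at the transition state, C4-O6 is further along than C3-H8. Over the stretch as a whole, the path runs in one stage.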